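`CC(COc1c(cccc1)CNC(c1c2CCCc2[c:6]([Cl:3])n1C)=O)C.[n-:4]1nccc1`

A: The substrate carries a five-membered ring holding one nitrogen, and that nitrogen bears a methyl group. A second five-membered ring, all carbon, is fused to it. C6 sits next to the methylated nitrogen and bears Cl3. The amide group stands on the other carbon beside that nitrogen. The partner is the pyrazolide, with its formal negative charge on N4. The reaction as drawn: `CC(COc1c(cccc1)CNC(c1c2CCCc2[c:6]([Cl:3])n1C)=O)C.[n-:4]1nccc1>>C(c1c2c(CCC2)[c:6](n1C)-[n:4]1nccc1)(NCc1ccccc1OCC(C)C)=O.[Cl-:3]`

B: Which bonds change between the two sides?

A: C6-N4 forms and C6-Cl3 breaks. As drawn, the step is an attack by an anionic nucleophile on a halogen-bearing aromatic carbon.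

B: How large is the barrier? Is it one number or several, and from where is it counted?

A: Take the setting: gas-phase electronic energy, with barriers counted from the isolated molecules, unless noted. Behind the energies and geometries stands a neural network potential named OrbMol v2. The saddle point of this step carries a 3.9 kcal/mol barrier, in electronic energy, above the separate molecules. A single starting conformer lies behind the barrier.

B: What does the kind of energy do to that number?

A: In free energy (low modes after Grimme, 298 K, 1 atm), the barrier counted from the separated molecules is 12.8 kcal/mol higher than in electronic energy. The step then shows a 16.7 kcal/mol barrier, in free energy, above the isolated molecules.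

B: What does the treatment of low modes after Grimme amount to?

A: Each vibration's entropy lies between that of a harmonic oscillator and that of a free rotor, and the softer the vibration, the closer to the rotor, while zero-point energy and enthalpy stay harmonic.

B: Does the count have to begin with the two molecules apart?

A: The same saddle point also carries a 33.1 kcal/mol barrier, in electronic energy, above the complex of both partners. Counting from the complex of the two partners instead of the separate molecules adds 29.2 kcal/mol to the electronic barrier. Beside it stands a 33.1 kcal/mol barrier, in free energy, above the complex of both partners.

B: Where does the step lead?

A: The step has a reaction energy of -22.3 kcal/mol, in electronic energy, between the two end minima, the products lying together as one complex (a count from the complex of the reactants, not from the separate molecules). The potential was built to copy ωB97M-V in def2-TZVPD. The energy of the saddle point was lowered by three tenths of a kcal/mol, a shift fitted to DFT on similar steps.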